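`c1ccc([N+:8](=[CH2:1])[O-:5])cc1.FC(F)(F)[CH:3]=[CH2:2]`

One group is all that separates these two reactions: the substituent on N8 is phenyl in one member and cyclopropyl in the other. The phenyl member is drawn as `c1ccc([N+:8](=[CH2:1])[O-:5])cc1.FC(F)(F)[CH:3]=[CH2:2]>>FC(F)(F)[C@@H:3]1[O:5][N:8](c2ccccc2)[CH2:1][CH2:2]1`, the cyclopropyl member as `C1CC1[N+:8](=[CH2:1])[O-:5].FC(F)(F)[CH:3]=[CH2:2]>>FC(F)(F)[C@H:3]1[O:5][N:8](C2CC2)[CH2:1][CH2:2]1`. Everything else is shared, down to the alkene partner `C=CC(F)(F)F`.

Where does the group sit? It hangs on N8, and N8 takes on no new bond. Its two neighbours, C1 and O5, each do: C1-C2 forms and O5-C3 forms. A ring of five atoms closes in the product, and C1-N8 and C2-C3 each drop to a single bond. The change stands next to both atoms that bind the alkene, on neither of them.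

What has to be known before anything is claimed? Does a group on N8 touch the barrier at all, and by how much? Does it touch each new bond alike? Where does each member end?

An energy needs a convention, and here energies are given in electronic energy at ωB97M-V/def2-TZVP//B3LYP-D3(BJ)/def2-SVP in the gas phase and a barrier is counted from the separated molecules, unless something else is named. With that fixed, the barrier comes up for inspection. From the phenyl member to the cyclopropyl member the barrier in electronic energy above the separated molecules at ωB97M-V/def2-TZVP//B3LYP-D3(BJ)/def2-SVP in the gas phase goes up by 3.9 kcal/mol, from 6.4 kcal/mol to 10.3 kcal/mol. A careful reader asks for a second reading. The optimised geometries carry an energy of their own: the barrier in electronic energy above the separated molecules at B3LYP-D3(BJ)/def2-SVP in the gas phase for the cyclopropyl member, 4.6 kcal/mol, is higher than that for the phenyl member, 0.4 kcal/mol.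

Now the saddle points themselves. The group stands beside C1. The next bond to ask about is C1-C2. C1-C2 at the transition state of the phenyl member, 2.17 Å, is longer than that bond at the transition state of the cyclopropyl member, 2.08 Å. What of the other new bond, the one on O5? For O5-C3 the optimised structures have O5-C3 at 2.20 Å at the transition state of the phenyl member, against O5-C3 at 2.17 Å at the transition state of the cyclopropyl member.

Distance is one measure, and bond order is a second. By bond order is meant the Wiberg bond order in the IAO basis, at B3LYP-D3(BJ)/def2-SVP. How far have the two forming bonds come on this measure? The mean share of their change in bond order that the two forming bonds have made at the transition state of the cyclopropyl member, 38%, is larger than that at the transition state of the phenyl member, 32%. As for the place on the path, the transition state is early in both members. Do the two bonds change evenly? The synchronicity at the transition state of the phenyl member, 0.86, and that at the transition state of the cyclopropyl member, 0.84, are about the same. Where does the step end? The reaction energy in electronic energy between the separate, relaxed molecules of the two sides at ωB97M-V/def2-TZVP//B3LYP-D3(BJ)/def2-SVP in the gas phase for the cyclopropyl member, -36.9 kcal/mol, is higher than that for the phenyl member, -40.8 kcal/mol.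

Does the barrier go along with the C1-C2 distance at the transition state?

In this pair the lower barrier in electronic energy above the separated molecules at ωB97M-V/def2-TZVP//B3LYP-D3(BJ)/def2-SVP in the gas phase goes with the longer C1-C2 distance at the transition state.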